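An acetate group on a carbon that carries a para-tolyl ring, with a methyl group right next to that carbon: this is what you see in the reaction as drawn, `Cc1ccc([C@@H:2]([O:8][C:9](C)=[O:7])[CH3:3])cc1>>C[C:9]([OH:7])=[O:8].Cc1ccc([CH:2]=[CH2:3])cc1`. As drawn, from left to right, this step is an ester pyrolysis (syn elimination of an acid from a carboxylic or carbonic ester).

What stands on the left? One molecule, the ester `C[C:9](=[O:7])[O:8][C@@H:2]([CH3:3])c1ccc(C)cc1`. Take its reacting atoms in turn. C2 carries the para-tolyl ring, the ester oxygen O8, the methyl carbon C3 and one hydrogen, and it is a stereocentre as drawn. C3 carries three hydrogens, and H3 is one of them. O8 links C2 to the carbonyl carbon C9, and C9 carries the carbonyl oxygen O7 and a methyl group.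

And on the right? You have two molecules: acetic acid, `CC(=O)O`, and the alkene para-methylstyrene, `C=Cc1ccc(C)cc1`.

Which bond is new? H3-O7 forms, and O7 is now the hydroxyl oxygen of the acid. Which bonds are gone? H3-C3 breaks as H3 passes to O7, and C2-O8 breaks as well. What happens to the bonds that remain between these atoms? C3-C2 rises to a double bond, with C3 as the methylene end of the alkene. O8-C9 rises to a double bond, and C9-O7 drops to a single bond. O8 is now the carbonyl oxygen of the acid.

One set of geometries, optimised at B3LYP-D3(BJ)/def2-SVP, serves both levels; the energies are electronic, in the gas phase; a reaction energy is the difference between the separate, relaxed molecules of the two sides. The reaction energy of this step is 19.1 kcal/mol at B3LYP-D3(BJ)/def2-SVP, 18.0 kcal/mol at ωB97M-V/def2-TZVP: a shift of -1.1 kcal/mol. For this class (220 counted steps), the shift has a median of -2.0 kcal/mol, eight of ten from -3.3 kcal/mol to -0.9 kcal/mol; this step is among those counted and lies inside that span. Given a further step of the class, the reaction energy at ωB97M-V/def2-TZVP is estimated as the one at B3LYP-D3(BJ)/def2-SVP less 2.0 kcal/mol; the margin is 1.3 kcal/mol (how far the span above reaches from its median); such a margin covers the move from one level to the other and says nothing of the error left at the second. On this step: 19.1 kcal/mol less 2.0 kcal/mol gives 17.1 kcal/mol, against 18.0 kcal/mol at ωB97M-V/def2-TZVP, 0.9 kcal/mol away, inside the margin.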